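Let us start with what stands on the board. The reactant is `c1cc([C:5]2=[CH:4][C@@H:6]3CC[C@H:2]2[C:9]3=[O:7])ccn1`, a bridged bicyclic ketone. The carbonyl carbon C9, with its oxygen O7, is a bridge of one atom between the two bridgeheads C2 and C6. A second bridge is a saturated chain of two carbons. The third bridge is the double bond C4-C5. C5 carries the pyridyl ring and is joined to C2; C4 carries only hydrogen and is joined to C6. The two bridgeheads therefore have different neighbours.

The products are carbon monoxide, `[O+:7]#[C-:9]`, and the pyridyl-substituted cyclohexadiene `c1cc([C:5]2=[CH:2]CC[CH:6]=[CH:4]2)ccn1`. To get there, C6-C9 breaks and C2-C9 breaks. C6-C4 rises to a double bond, and C5-C2 rises to a double bond. C4-C5 drops to a single bond. On the carbonyl fragment, C9-O7 gains bond order as drawn, and nothing else in the molecule has to move.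

What would one expect before any number is on the board? The forecaster reasoned that the electrons of both breaking bonds would flow into the forming diene (a mistake, since one pair leaves as the lone pair on C9), with the alkene bridge assisting the departure of carbon monoxide. It expected that assistance to put the barrier below what a plain alkane fragmentation would need, while still demanding real bond breaking. On the sequence, the forecaster argued that a stretching C6-C9 would leave a deficiency at C6 that could spread through C4 onto C5, at the end of an allylic array where the pyridyl ring could stabilise it. The forecaster thought that a stretching C2-C9 would put the pyridyl ring on the middle atom of the array, where it should help less. So C6-C9 was expected to go ahead of C2-C9, all within one stage and with no intermediate. The forecaster judged that the saddle point should be central, since carbon monoxide would still be partly bonded there and the diene not yet finished.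

Now we walk along the path, and we need conventions. For the energies, energies are given in electronic energy at B3LYP-D3(BJ)/def2-SVP in the gas phase, unless something else is named, and a barrier is counted from the minimum at the reactant end of the path. For the bonds, by bond order is meant the Wiberg bond order in the IAO basis, by charge the IAO charge.

We go to the top of the profile and look at the two bonds that tie C9 to the bridgeheads. 49% into the stretch of the path in which the bonds change, the electronic energy at B3LYP-D3(BJ)/def2-SVP in the gas phase stands at 34.5 kcal/mol above the minimum at the reactant end of the path; C6-C9 is 2.16 Å long (bond order 0.36), C2-C9 is 2.06 Å long (0.42). On the location of the saddle point, the transition state comes at 49% of the stretch of the path in which the bonds change. The blind forecast that the transition state would be central holds: judged by how far the bond changes have come, the transition state is central.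

How high is that top? The path itself shows a barrier in electronic energy above the minimum at the reactant end of the path at B3LYP-D3(BJ)/def2-SVP in the gas phase that comes to 34.5 kcal/mol. A single-point energy on the same geometries yields a barrier in electronic energy above the minimum at the reactant end of the path at ωB97M-V/def2-TZVP//B3LYP-D3(BJ)/def2-SVP in the gas phase that comes to 37.8 kcal/mol. Set against the path's own height, the blind forecast of 33.0 kcal/mol for the barrier in electronic energy above the minimum at the reactant end of the path at B3LYP-D3(BJ)/def2-SVP in the gas phase was 1.5 kcal/mol too low, which counts as a hit.

Next we ask where each of the two breaking bonds passes its midpoint. In the calculation, C6-C9 reaches half of its change at 41% of the stretch of the path in which the bonds change, and C2-C9 reaches half of its change at 47% of that stretch. As to the sequence, the blind forecast that C6-C9 would change before C2-C9 along the path has the numbers leaning in its favour: they put C6-C9 ahead, though not by enough on every measure for a firm call.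

Beyond the saddle point we look again at the same two bonds, now on the product side, where carbon monoxide is leaving. 76% into the stretch of the path in which the bonds change, the electronic energy at B3LYP-D3(BJ)/def2-SVP in the gas phase stands at 27.3 kcal/mol above the minimum at the reactant end of the path; C6-C9 is 2.44 Å long (bond order 0.12), C2-C9 is 2.35 Å long (0.15).

What remains is the shape of the whole passage: the blind forecast that the path would run in one stage holds: along the path the bonds change in one stage.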